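`CO[B:6](OC)[C@@H:8]1[CH:2]=[CH:5][CH:3]=[C:7]1C#N>>CO[B:6](OC)[C:7]1(C#N)[CH:8]=[CH:2][CH:5]=[CH:3]1`

`CO[B:6](OC)[C@H:8]1[CH:2]=[CH:5][CH:3]=[C:7]1c1ccncc1>>CO[B:6](OC)[C:7]1(c2ccncc2)[CH:8]=[CH:2][CH:5]=[CH:3]1`

The two reactions shown share their class: either one, taken from left to right as drawn, is a [1,5]-sigmatropic shift of a boryl group around a cyclopentadiene ring.

The single change between the two structures is the group on C7: the cyano member has a cyano group there, and the 4-pyridyl member has a pyridine ring, bound through the ring carbon opposite its nitrogen. Each left-hand side is a ring of five carbon atoms with two double bonds, carrying that group and a boron atom with two methoxy groups. In each, B6 stands on C8, which also holds a hydrogen, and the double bonds are C5-C2 and C7-C3. Each right-hand side is again a ring of five carbon atoms with two double bonds. There B6 stands on C7, which bears both the boron and the varied group, and C8 bears its hydrogen alone. The bond changes are the same for both members. B6-C7 forms and B6-C8 breaks. C8-C2 rises to a double bond, and so does C3-C5. C7-C3 drops to a single bond, and so does C5-C2. The varied group sits on an atom whose bonds change, in both reactions and on both sides. On the left-hand side it stands on a double-bonded ring carbon directly beside C8, the carbon that holds B6; on the right-hand side it shares C7 with B6.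

A difference of 1.0 kcal/mol or less is too close to call; above that, the lower reaction energy is the more negative or less positive one; only the kind of energy changes; level and medium stay B3LYP-D3(BJ)/def2-SVP and the gas phase; neither kind of energy has structures of its own: structures and harmonic frequencies are those of B3LYP-D3(BJ)/def2-SVP; for both members the reaction energy is taken between the reactant and the product, each at its lowest located minimum, right-hand side less left-hand side; zero-point correction means adding, for each molecule, the energy that its harmonic vibrations keep at absolute zero.

The cyano member's reaction energy in electronic energy amounts to 9.2 kcal/mol, the 4-pyridyl member's to 11.2 kcal/mol, so that the cyano member lies 2.0 kcal/mol lower.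

For the reaction energy in the zero-point-corrected energy the calculation returns 8.9 kcal/mol for the cyano member and 10.8 kcal/mol for the 4-pyridyl member; the two differ by 1.9 kcal/mol, with the cyano member the lower.

The 4-pyridyl member's reaction energy less the cyano member's equals the energy of an exchange on paper, in which the 4-pyridyl member's reaction runs forwards and the cyano member's backwards.

From electronic energy to the zero-point-corrected energy, -0.3 kcal/mol is the shift of the cyano member's reaction energy and -0.4 kcal/mol that of the 4-pyridyl member's; that takes the difference from +2.0 kcal/mol to +1.9 kcal/mol: a change of 0.1 kcal/mol.

In this class, where 65 pairs of 50 reactions are counted, this change of the kind of energy shifts a reaction energy by 0.1 kcal/mol and the difference within a pair by 0.1 kcal/mol, median sizes; in eight pairs out of ten the difference changes by at most 0.3 kcal/mol; ranking is possible in electronic energy for 47 pairs: in the zero-point-corrected energy the ranking comes out the same in 47, opposite in none, too close to call in none; this pair was itself counted.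

Looking ahead to the next pair of this class, the difference in electronic energy serves as the estimate in the zero-point-corrected energy, to within 0.3 kcal/mol eight times out of ten; in 47 of the 47 ranked pairs the lower member stays the same; in this class one reaction energy alone shifts no more than a difference changes: 0.1 kcal/mol against 0.1 kcal/mol in the median; the 0.3 kcal/mol reflects how the differences scatter, not how accurate the harmonic treatment is.

For this pair the rule is off by 0.1 kcal/mol, a miss within the 0.3 kcal/mol that covers eight pairs in ten; and the cyano member keeps the lower reaction energy from electronic energy to the zero-point-corrected energy.

How often such an estimate holds was counted on some computed cases of the class; for further cases it may hold less often.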